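Three bonds have to be made or broken in `CS[C:3](=[S:9])[O:6][C@H:4](CCOC(C)=O)[CH3:1]>>CS[C:3]([SH:9])=[O:6].CC(=O)OCC[CH:4]=[CH2:1]`: H1-S9 forms, and H1-C1 and C4-O6 break. The step drawn here, read from left to right, is a Chugaev elimination.

The reactant, `CS[C:3](=[S:9])[O:6][C@@H:4]([CH3:1])CCOC(C)=O`, is a xanthate, and this one neutral molecule gives two neutral products, `CS[C:3](=[O:6])[SH:9]` and `[CH2:1]=[CH:4]CCOC(C)=O`. C3 is the central carbon of the dithiocarbonate unit. It carries S9 by a double bond, O6 by a single bond, and a methylthio group, which stays on C3 in the product as drawn. O6 links C3 to C4. C4 is a stereocentre as drawn and carries one hydrogen, the methyl carbon C1, and a chain of two methylene units that ends at the oxygen of an acetate ester. H1 is one of the three hydrogens on C1.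

Read across the arrow, the labels say this. S9, the sulfur of the thiocarbonyl group, receives H1 from C1. C4-O6 breaks, and this detaches the whole dithiocarbonate unit from the carbon chain. Three further bonds change their order. C1-C4 rises to a double bond, which places the new alkene at the end of the chain. O6-C3 rises to a double bond, and C3-S9 drops to a single bond. In the small product, C3 therefore carries O6 as a carbonyl oxygen, S9 as a thiol sulfur bearing the former H1, and the methylthio group. In the alkene, C4 carries one hydrogen and the chain, C1 carries two hydrogens, and the stereocentre is gone. The acetate ester and both methylene units of the chain stand outside the list of changing bonds, and the ester oxygen sits two carbons away from C4 on both sides of the arrow. At the saddle point the reacting atoms H1, C1, C4, O6, C3 and S9 form a ring of six atoms.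

At B3LYP-D3(BJ)/def2-SVP in the gas phase: electronic energies, counted from the minimum at the reactant end of the path; a bond's progress is the share made of its change in Wiberg bond order between the path's two ends. This step's barrier is 34.6 kcal/mol and its reaction energy +6.4 kcal/mol. At the saddle point H1-S9 measures 1.84 Å (bond order 0.31), H1-C1 measures 1.24 Å (bond order 0.59) and C4-O6 measures 2.15 Å (bond order 0.25). At the saddle point the three forming and breaking bonds have come 47% of their way on the mean; its class, 110 steps computed alike, has a median of 46%, with eight of ten from 41% to 50%: this step lies inside that span. Up to a reaction energy of +5.0 kcal/mol, their median, these steps make up the less uphill half, with saddle points at a median of 44%; the other half at 47%: in this class the bonds have come less far at the saddle points of the less uphill steps; this step is of the more uphill half. Three classes computed alike, in the order of their median reaction energies, each with that median and with the median of how far the bonds have come at its saddle points: a diimide reduction of an alkene, 231 steps: -71.4 kcal/mol, 21%; a Diels-Alder reaction of a 2-pyrone with an alkene, 34 steps: -13.6 kcal/mol, 40%; this step's class, 110 steps: +5.0 kcal/mol, 46%. In this step's class the bonds have come within 5 points of the class's median in eight of ten or more of the steps: so much to allow for on a next step of the class; less far the less uphill that next step is. At the more reliable ωB97M-V/def2-TZVP the median reaction energy for the Diels-Alder reaction of a 2-pyrone with an alkene would be about -21 kcal/mol in place of -13.6 kcal/mol.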